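In `n1[c:8](COCc2c(-c3ccc(cc3)C)nc3n2nc(C)s3)[cH:3]n(n1)CC.[CH3:2]>>C(C)N1[C@H:3]([CH3:2])[C:8](COCc2n3c(nc2-c2ccc(C)cc2)sc(n3)C)N=N1`, the one bond that has to be made is C3-C2, and no bond has to break. What happens here is an addition of a small carbon radical to a carbon of a five-membered aromatic ring.

What sits on the reacting atoms? The ring of the substrate holds three nitrogens and two carbons. C3 carries one hydrogen and is bonded to the nitrogen that bears the ethyl group. C8, its carbon neighbour, carries the methylene group of the ether chain that links the ring to the fused bicyclic part.

What else differs between the two sides as drawn? In the product, C3 bears both the hydrogen and the methyl group, C3-C8 becomes single, and C8 holds the unpaired electron.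

How long is the bond between C3 and the methyl carbon at the transition state, and how does that distance stand beside the one in the product? The optimised structures have C3-C2 of length 2.19 Å in the transition structure and C3-C2 measuring 1.53 Å in the path's last minimum.

And the ring bond from C3 to C8? Its three pictures give a C3-C8 length of 1.37 Å at the path's start, C3-C8 measuring 1.40 Å at the saddle point and C3-C8 measuring 1.49 Å in the path's last minimum.

How high does the barrier lie, then, and where does the step finish? Here, counting starts at the separate molecules, with gas-phase free energy (Grimme's treatment of low modes, at 298 K and 1 atm). Both geometries and energies were produced by OrbMol v2, which is a neural network potential. The substrate and the methyl radical face a 19.2 kcal/mol barrier. The step comes out with a reaction energy that comes to -6.8 kcal/mol between the separate, relaxed molecules of the two sides. The path was followed from one starting conformer. The potential imitates ωB97M-V/def2-TZVPD. A fit to DFT on related steps raised the energy of the separated reactants by four tenths of a kcal/mol.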